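`[CH2:9]=[O+:7][O-:3].C[C:5](c1ccccc1)=[CH2:8]>>C[C:5]1(c2ccccc2)[CH2:9][O:7][O:3][CH2:8]1`

`[CH2:9]=[O+:7][O-:3].CC[C:5](C)=[CH2:8]>>CC[C:5]1(C)[CH2:9][O:7][O:3][CH2:8]1`

The two reactions shown share their class: either one, taken from left to right as drawn, is a 1,3-dipolar cycloaddition of a carbonyl oxide to an alkene.

Swap the phenyl group of the phenyl member for an ethyl group and you have the ethyl member; that is the one change between the two drawings. The left-hand side of each reaction holds two separate molecules. One is the carbonyl oxide, a three-atom chain with C9 double-bonded to O7, a plus charge on O7 and a minus charge on O3. The other is an alkene with a double bond between C5 and the end carbon C8. The right-hand side of each reaction holds one molecule, built on a five-membered ring of three carbons and two oxygens. Read round from C5, that ring runs through C9, O7, O3 and C8. In both reactions, the right-hand side has two bonds that the left-hand side lacks: C9-C5 forms and O3-C8 forms. C9-O7 drops to a single bond, C5-C8 drops to a single bond, and the two charges are gone. The changed group sits directly on C5 on both sides: on the alkene carbon at the left, on the ring carbon at the right. That puts it on an atom whose bonds change.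

One definition serves both members: right-hand side less left-hand side, taken between the separate, relaxed molecules of the two sides; which member has the lower, that is the more negative, reaction energy is said only for differences above 1.0 kcal/mol; what is compared throughout is the electronic reaction energy at B3LYP-D3(BJ)/def2-SVP; in the solvent model no structure is relaxed again: reactants and products stand as optimised in the gas phase. In the gas phase the phenyl member shows a reaction energy of -63.3 kcal/mol, the ethyl member one of -64.8 kcal/mol: a difference of 1.5 kcal/mol, and the ethyl member lies lower. The phenyl member's reaction energy in a conductor-like polarizable continuum model of toluene amounts to -60.8 kcal/mol, the ethyl member's to -62.8 kcal/mol, so that the ethyl member lies 2.0 kcal/mol lower. On paper, the ethyl member's reaction forwards and the phenyl member's backwards add up to an exchange, whose energy is the ethyl member's reaction energy less the phenyl member's. The shifts from the gas phase to the conductor-like model of toluene are +2.5 kcal/mol (the phenyl member) and +2.0 kcal/mol (the ethyl member); the difference was -1.5 kcal/mol and becomes -2.0 kcal/mol: a change of 0.5 kcal/mol. In this class, where 196 pairs of 175 reactions are counted, one reaction energy shifts by 2.3 kcal/mol and a pair's difference by 0.3 kcal/mol (median sizes); in eight pairs out of ten the difference changes by 0.6 kcal/mol at most; ranking is possible in the gas phase for 136 pairs: in the conductor-like model of toluene the ranking comes out the same in 130, opposite in none, too close to call in 6; this pair is part of that count. If the pair is a new one of this class, carry the difference in the gas phase over unchanged; eight times out of ten the difference in the conductor-like model of toluene lies within 0.6 kcal/mol of that; the ranking is kept in 130 of 136 ranked pairs; single reaction energies are shifted at least twice as much, 2.3 kcal/mol against 0.3 kcal/mol in the median; the counts compare one setting with the other and give no verdict on the continuum model. This pair: a change of 0.5 kcal/mol in the difference, within the 0.6 kcal/mol that covers eight pairs in ten; the ranking is the same both times: the ethyl member lies lower in the gas phase and in the conductor-like model of toluene.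

How often such an estimate holds was counted on some computed cases of the class; for further cases it may hold less often.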